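In `C[C@@H:4](CO)[NH:6]C=O` the carbon C4 carries a methyl group, a hydroxymethyl group, the hydrogen H4 and the nitrogen N6. N6 in turn carries a formyl group and the hydrogen H6. The two hydrogens that leave thus sit on neighbouring atoms, joined through C4-N6. The products as drawn are `C/[C:4](CO)=[N:6]/C=O` and `[H][H]`. In the course of the step C4-H4 breaks and N6-H6 breaks, while H4-H6 forms. C4-N6 rises to a double bond. At the saddle point the reacting atoms H4, C4, N6 and H6 form a ring of four atoms. The hydroxyl group and the formyl oxygen take no part in the bond changes as drawn.

The saddle point and the minima on both sides of it were optimised at B3LYP-D3(BJ)/def2-SVP; each further level enters as a single-point energy on those structures. Two things are open in a case of this kind. How high is the barrier for removing two hydrogens across a four-membered arrangement? And by how much does that number differ when another level is applied to the same structures? What is treated below concerns these four levels and this one saddle point, nothing beyond. As to conventions, the level is B3LYP-D3(BJ)/def2-SVP in the gas phase and the energies are given in electronic energy, unless something else is named; a barrier is counted from the minimum at the reactant end of the path.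

The shifts are taken ahead of the absolute values, starting with the level that keeps the basis set of the optimisation. According to the calculation, going from B3LYP-D3(BJ)/def2-SVP to B3LYP/def2-SVP//B3LYP-D3(BJ)/def2-SVP, in electronic energy in the gas phase, moves the barrier, counted from the minimum at the reactant end of the path, by 0.6 kcal/mol, which counts as about the same. Next come the two levels with the triple-zeta basis set. For the former of them, going from B3LYP-D3(BJ)/def2-SVP to M06-2X/def2-TZVP//B3LYP-D3(BJ)/def2-SVP, in electronic energy in the gas phase, moves the barrier, counted from the minimum at the reactant end of the path, by 0.0 kcal/mol, which counts as about the same. For the remaining level, going from B3LYP-D3(BJ)/def2-SVP to ωB97M-V/def2-TZVP//B3LYP-D3(BJ)/def2-SVP, in electronic energy in the gas phase, moves the barrier, counted from the minimum at the reactant end of the path, by 0.2 kcal/mol, which counts as about the same.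

The barriers themselves can then be set side by side in the same order of levels: keeping the structures of the saddle point and of the minima on both sides as B3LYP-D3(BJ)/def2-SVP gave them, the barrier in electronic energy above the minimum at the reactant end of the path in the gas phase is 97.6 kcal/mol at B3LYP-D3(BJ)/def2-SVP, 98.2 kcal/mol at B3LYP/def2-SVP, 97.6 kcal/mol at M06-2X/def2-TZVP and 97.4 kcal/mol at ωB97M-V/def2-TZVP.

The reaction energy is a separate matter, taken in the same order. The optimisation level itself yields a reaction energy of 39.3 kcal/mol in electronic energy between the minima at the two ends of the path at B3LYP-D3(BJ)/def2-SVP in the gas phase. With the same basis set the computed value is a reaction energy of 38.6 kcal/mol in electronic energy between the minima at the two ends of the path at B3LYP/def2-SVP//B3LYP-D3(BJ)/def2-SVP in the gas phase. The single points with the triple-zeta basis set give a reaction energy of 39.6 kcal/mol in electronic energy between the minima at the two ends of the path at M06-2X/def2-TZVP//B3LYP-D3(BJ)/def2-SVP in the gas phase and a reaction energy of 39.6 kcal/mol in electronic energy between the minima at the two ends of the path at ωB97M-V/def2-TZVP//B3LYP-D3(BJ)/def2-SVP in the gas phase.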